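`C[S@:9](=O)[O:3][CH2:7][C:5](c1cccc([N+](=O)[O-])c1)=[CH2:8]`

A: Look at the substrate first. C5 carries a phenyl ring with a nitro group in the meta position, and it is joined to two carbons: the methylene C7 and the terminal alkene carbon C8. C7 is bonded to O3, and O3 leads to S9, which also bears a methyl group and a second oxygen.

B: And the drawn step?

A: With labels, the step is `C[S@:9](=O)[O:3][CH2:7][C:5](c1cccc([N+](=O)[O-])c1)=[CH2:8]>>C[S@@:9](=O)([CH2:8][C:5](c1cccc([N+](=O)[O-])c1)=[CH2:7])=[O:3]`. As drawn, from left to right, this step is a [2,3] rearrangement of an allyl sulfinate to an allyl sulfone.

B: Which bonds have to change?

A: C8-S9 forms and C7-O3 breaks. C8-C5 drops to a single bond, while C5-C7 and O3-S9 each rise to a double bond. At the transition state, O3, S9, C8, C5 and C7 form a ring of five atoms.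

B: What would one expect for the height of the step, going by the structures alone?

A: The forecaster reasoned that the nitro group would pull electron density from the allyl fragment. That pull should disfavour the partial positive charge expected on this fragment as O3 departs, and the barrier should then stand at the upper end of the forecaster's range.

B: And the two bonds?

A: The forecaster pictured a large sulfur approaching from a distance. C8-S9 should therefore stay long at the transition state, and C7-O3 should be stretched. The forecaster concluded that C7-O3 would be further along in bond order than C8-S9.

B: Now the optimised transition state. How long are those bonds?

A: The saddle point shows lengths of 2.52 Å for C8-S9 and 2.07 Å for C7-O3 at the transition state. For comparison, the path has a C7-O3 distance of 1.43 Å at the reactant end of the path and a C8-S9 distance of 1.84 Å at the product end of the path. Seen from the sulfur side, the blind forecast of 2.45 Å for C8-S9 at the transition state is 0.07 Å shorter than the calculated value and counts as a hit. The forecast of 2.05 Å for C7-O3 is 0.02 Å shorter than the calculated value and counts as a hit.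

B: How far has each bond come?

A: A definition comes in here: by bond order is meant the Wiberg bond order in the IAO basis, by charge the IAO charge, at B3LYP-D3(BJ)/def2-SVP. The transition state has C8-S9 with a bond order of 0.24 at the transition state and C7-O3 with a bond order of 0.35. C8-S9 has made 32% of its change in bond order, while C7-O3 has made 63% of its change in bond order. Along the path C8-S9 lags behind C7-O3. The blind forecast that C7-O3 would be further along than C8-S9 at the transition state holds: at the transition state, C8-S9 is less advanced than C7-O3.

B: And the bonds that shift between single and double?

A: The same structure has C5-C7 with a bond order of 1.40 at the transition state, C8-C5 with a bond order of 1.44 and O3-S9 with a bond order of 1.00.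

B: Where does that place the saddle point on the path?

A: On average the two forming and breaking bonds stand at 47% of their change in bond order, and the calculation reports a synchronicity of 0.68 at the transition state. The transition state is central, and the path has a single stage.

B: How high is it, then?

A: What follows is free energy (harmonic, 1 M) at ωB97M-V/def2-TZVP on geometries from B3LYP-D3(BJ)/def2-SVP in the gas phase wherever nothing else is named, with each barrier counted from the reactant at its lowest located minimum. The calculation gives a barrier in free energy (harmonic, 1 M) above the reactant at its lowest located minimum at ωB97M-V/def2-TZVP//B3LYP-D3(BJ)/def2-SVP in the gas phase that comes to 36.4 kcal/mol. On the height, the blind forecast of 30.0 kcal/mol for the barrier in free energy (harmonic, 1 M) above the reactant at its lowest located minimum at ωB97M-V/def2-TZVP//B3LYP-D3(BJ)/def2-SVP in the gas phase lies 6.4 kcal/mol under the calculated value.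

B: And where does the step end?

A: The step closes with a reaction energy of -9.4 kcal/mol in free energy (harmonic, 1 M) between the separate, relaxed molecules of the two sides at ωB97M-V/def2-TZVP//B3LYP-D3(BJ)/def2-SVP in the gas phase.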